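The groups that sit on and next to the reacting atoms can be read off the reaction as drawn, `CC(=O)OC[CH2:7][N+:1]#[C-:6]>>CC(=O)OC[CH2:7][C:6]#[N:1]`. The step drawn here, read from left to right, is a rearrangement of an isocyanide to a nitrile.

The reactant, `[C-:6]#[N+:1][CH2:7]COC(C)=O`, is an acetate ester. Its ester oxygen is bonded to a methylene carbon, that carbon is bonded to a further methylene carbon, C7, and C7 is bonded to N1 of the isocyano group. N1 carries a formal positive charge. A triple bond joins it to C6, which carries a formal negative charge and has N1 as its one neighbour. The three reacting atoms are therefore connected in the sequence C7, N1, C6, with C6 at the end of the molecule.

C7 itself bears two hydrogens and the neighbouring methylene carbon, and no other substituent. The ester group stands on no reacting atom: one methylene carbon lies between C7 and the ester oxygen. The carbonyl group and the methyl group of the acetate lie beyond that oxygen.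

The product, `CC(=O)OC[CH2:7][C:6]#[N:1]`, has the same ester and the same chain, and the two structures are isomers. Here C7 is bonded to C6, and C6 is joined by a triple bond to N1, which now stands at the end of the molecule. This is a cyano group, and the product is drawn with no formal charges.

Comparing the two drawings gives a short list of changes. The C7-C6 bond forms and the C7-N1 bond breaks, one bond of each kind in the same step. N1 and C6 are linked by a triple bond in both structures, so the pair stays joined and turns the other of its two atoms toward C7. The methylene carbon C7 thus exchanges a nitrogen neighbour for a carbon neighbour, and the pair of formal charges of the reactant is gone.

The drawing shows these changes between the ends of the step and nothing about the stretch between them. At both ends the acetate and the methylene carbon beside C7 stand as they are drawn, with their bonds unchanged.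

At B3LYP-D3(BJ)/def2-SVP in the gas phase: electronic energies, counted from the minimum at the reactant end of the path; a bond's progress is the share made of its change in Wiberg bond order between the path's two ends. The step has a barrier of 43.5 kcal/mol and a reaction energy of -20.6 kcal/mol. At the saddle point C7-C6 measures 1.79 Å (bond order 0.54) and C7-N1 measures 1.83 Å (bond order 0.47). There the two forming and breaking bonds have come 52% of their way on the mean; in its class, 195 steps computed alike, the median is 61% and eight of ten lie between 53% and 62%: this step lies at the lower edge of that span. Its class beside two others computed alike, in the order of their median reaction energies; each gives that median and the median of how far the bonds have come at the saddle points: 120 steps of the kind an epoxidation of an alkene by a peracid (the Prilezhaev reaction): -52.6 kcal/mol, 28%; this step's own class, 195 steps: -19.3 kcal/mol, 61%; 210 steps of the kind a Diels-Alder reaction of an azine with an alkene: -7.0 kcal/mol, 42%. At the more reliable ωB97M-V/def2-TZVP the median reaction energy for the Diels-Alder reaction of an azine with an alkene would be about -13 kcal/mol in place of -7.0 kcal/mol.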